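Start with what the drawing of `NC[CH:6](O)[N+:1]#[C-:7]` shows. C6 is a carbon that bears one hydrogen, a hydroxyl group, an aminomethyl arm and the isocyano group, to which it is joined through N1. N1 carries a formal positive charge and the terminal carbon C7 a formal negative one. In the product `NC[CH:6](O)[C:7]#[N:1]` the same two atoms are still triply bonded to each other, but the group is turned round and neither atom carries a formal charge. The hydroxyl group and the aminomethyl arm sit on C6 in both drawings and are not among the reacting atoms.

What has to happen, then? C6-N1 breaks and C6-C7 forms, in the same step. At the saddle point the reacting atoms C6, N1 and C7 form a ring of three atoms.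

How high is the climb to that point, and how much does the answer depend on the level that is asked? A convention is needed before any energy is quoted: the level is B3LYP-D3(BJ)/def2-SVP in the gas phase and the energies are given in electronic energy, unless something else is named; a barrier is counted from the minimum at the reactant end of the path. The other levels are single points on the structures optimised there.

With that settled, the barriers can be set side by side: on the geometries optimised at B3LYP-D3(BJ)/def2-SVP, the saddle point's and those of the minima on both sides, the barrier in electronic energy above the minimum at the reactant end of the path in the gas phase comes to 37.7 kcal/mol at B3LYP-D3(BJ)/def2-SVP, 37.9 kcal/mol at B3LYP/def2-SVP, 36.0 kcal/mol at M06-2X/def2-TZVP and 34.4 kcal/mol at ωB97M-V/def2-TZVP.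

What lies at the other end of the path? At the geometry's own level the step has a reaction energy of -15.2 kcal/mol in electronic energy between the minima at the two ends of the path at B3LYP-D3(BJ)/def2-SVP in the gas phase. Leaving out the dispersion term gives a reaction energy of -15.4 kcal/mol in electronic energy between the minima at the two ends of the path at B3LYP/def2-SVP//B3LYP-D3(BJ)/def2-SVP in the gas phase. The next single point yields a reaction energy of -15.2 kcal/mol in electronic energy between the minima at the two ends of the path at M06-2X/def2-TZVP//B3LYP-D3(BJ)/def2-SVP in the gas phase, and the remaining one a reaction energy of -15.5 kcal/mol in electronic energy between the minima at the two ends of the path at ωB97M-V/def2-TZVP//B3LYP-D3(BJ)/def2-SVP in the gas phase.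

Now the shifts of the barrier against the geometry's own level, in the same order. As for the dispersion term, at B3LYP-D3(BJ)/def2-SVP, in electronic energy, the D3(BJ) dispersion term moves the barrier, counted from the minimum at the reactant end of the path, by 0.3 kcal/mol, which counts as about the same. What does the next level do? Going from B3LYP-D3(BJ)/def2-SVP to M06-2X/def2-TZVP//B3LYP-D3(BJ)/def2-SVP, in electronic energy in the gas phase, lowers the barrier, counted from the minimum at the reactant end of the path, by 1.6 kcal/mol. And for the remaining level, going from B3LYP-D3(BJ)/def2-SVP to ωB97M-V/def2-TZVP//B3LYP-D3(BJ)/def2-SVP, in electronic energy in the gas phase, lowers the barrier, counted from the minimum at the reactant end of the path, by 3.2 kcal/mol.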